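Next to the metal sit the groups of this complex: `[Pd+:3]<-1([c:6]2cc3c([nH]c(Cl)n3)c(Cl)c2)(<-[P:4](C)(C)C)(<-[CH:2](=[CH2:5]1)C(=O)OC)<-[P:1](C)(C)C>>[Pd+:3]1<-2(<-[P:1](C)(C)C)(<-[c:6]3([cH]2c2nc(Cl)[nH]c2c(Cl)c3)[CH2:5][C@H:2]1C(OC)=O)<-[P:4](C)(C)C`. At the start Pd3 bears two trimethylphosphine ligands. Beside them Pd3 holds C6 of a benzimidazole carrying chlorine on both rings, and the alkene C2-C5, in which C2 bears a methyl ester and C5 is the unsubstituted carbon. The whole is a cation with one charge, taken without a counterion. The step is the shift of an aryl carbon from cationic palladium to a bound alkene. As drawn, C6-C5 forms, Pd3-C5 breaks and Pd3-C6 loosens. In the end structure C5 carries the ring, and C2 keeps its ester and its bond to Pd3. OrbMol v2 (a neural network potential) yielded both geometries and energies. At the start C6 stands across Pd3 from P1, at the end C2 from P4, and no rearranged form was examined. This is one step of the cycle, from a complex treated as already formed. At the start the alkene already lies near the plane of the other ligands, and the cost of turning it from an upright form is not counted.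

The forecaster had the structures, the type of step, the method and a remark on the start, and no number. The forecaster took the metal as square planar, with the phosphines cis and the aryl group next to the alkene, and judged that little rotation was needed before the migration. It sent the aryl group to the unsubstituted end, the less hindered one, and left the acceptor-substituted carbon on the metal, which it regarded as the favoured polarity. It reasoned that the cationic charge and the electron-poor alkene helped the migration and that the strongly donating phosphine opposite the alkene weakened its hold, while the chlorines made the aryl group a somewhat poorer migrating group whose pi system could still shift smoothly toward C5. It judged that the small phosphines added only modest crowding and that neither needed to leave, and it expected a moderate barrier. The saddle point was pictured as a tight four-centre arrangement, in which the ipso carbon stayed attached while bridging and Pd3-C6 stretched only slightly. The forecaster credited the product with a new carbon-carbon sigma bond and a metal-alkyl bond in exchange for the alkene pi bond and its hold on the metal, with a weak side-on contact partly filling the vacant site, and from this balance it expected a clearly exothermic step.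

The geometry of the saddle point comes first. C6-C5 stands at 2.08 Å at the top of the barrier, against 2.64 Å in the starting form and 1.52 Å in the final form. For C6-C5 at the saddle the forecast came to 2.05 Å, 0.03 Å too short. Pd3-C6 is 2.05 Å in the starting form and 2.14 Å at the top of the barrier. For Pd3-C6 at the saddle the guess, 2.14 Å, equals what was computed. Pd3-C5 reads 2.37 Å at the top of the barrier, against 2.43 Å in the starting form and 2.81 Å in the final form. At the top of the barrier C2-C5 measures 1.41 Å; it is 1.35 Å in the starting form and 1.52 Å in the final form. In the starting form the angle C6-Pd3-C2 is 102°, at the top of the barrier 90°.

OrbMol v2 was fitted to ωB97M-V/def2-TZVPD; a small network taught at that level on like steps corrected its electronic energies. The ring that moved stays on Pd3 at the end, side-on through C6 and its neighbour. The scale is gas-phase electronic energy, from the first minimum, unless noted. The step takes a climb of 5.4 kcal/mol in electronic energy to the saddle point. The path was followed from one initial conformer. The same saddle point carries an activation barrier of 5.3 kcal/mol in free energy (298 K, one atmosphere, low modes treated after Grimme). The guess for the barrier in electronic energy, 14.0 kcal/mol, lay 8.6 kcal/mol too high. The correction enters the electronic energy only, and the thermal terms are the potential's own. The step ends 23.4 kcal/mol below its start in electronic energy. The forecast of -13.0 kcal/mol for the end minus the start in electronic energy was 10.4 kcal/mol too high. In free energy at 298 K, the end minus the start is -22.2 kcal/mol. The final form faces a return barrier of 28.8 kcal/mol in electronic energy.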